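The bonds to be made and broken carry the labels of the reaction as drawn: `C[C:2](C)=[C:1]=O.CC(C)[CH:6]=[C:5]=O>>CC(C)[C@@H:6]1[C:1](=O)[C:2](C)(C)[C:5]1=O`. The step drawn here, read from left to right, is a [2+2] cycloaddition of two ketenes to a cyclobutane-1,3-dione. C2-C5 and C1-C6 are the two new bonds, and each joins a carbon that bears substituents in one ketene to the carbonyl carbon of the other ketene. The molecule with C1 and C2 is dimethylketene: C1 carries the oxygen and is double-bonded to C2, and C2 carries two methyl groups and no hydrogen. Its partner is isopropylketene: C5 carries the oxygen and is double-bonded to C6, and C6 carries one hydrogen and an isopropyl group. The drawing cuts no pair of atoms apart; what is gone is the second bond in two links, as C2-C1 drops to a single bond and C6-C5 drops to a single bond. The product is one molecule, with a four-membered ring of carbons running C1, C2, C5, C6 and back to C1. Its carbonyl carbons, C1 and C5, share no bond. C2 and C6 have three neighbours on the left and four on the right; C1 and C5 have two on the left and three on the right. One set of geometries, optimised at B3LYP-D3(BJ)/def2-SVP, serves both levels; a reaction energy is the difference between the separate, relaxed molecules of the two sides; the comparison is of electronic energies in the gas phase. The reaction energy of this step is -25.9 kcal/mol at B3LYP/def2-SVP, -33.0 kcal/mol at B3LYP-D3(BJ)/def2-SVP; that is a shift of -7.1 kcal/mol. Within the class, over 52 counted steps, the shift has its median at -7.3 kcal/mol; -7.9 kcal/mol to -5.2 kcal/mol holds eight of ten; this step, one of those counted, lies inside that span. For a further step of this class, the reaction energy at B3LYP-D3(BJ)/def2-SVP is estimated as the one at B3LYP/def2-SVP less 7.3 kcal/mol; the margin is 2.1 kcal/mol, that span's farthest reach from its median; the margin tells how well the one level can stand in for the other in this class, not how accurate either is. Applied to this step, the rule turns -25.9 kcal/mol into -33.2 kcal/mol (less 7.3 kcal/mol); at B3LYP-D3(BJ)/def2-SVP the calculation gives -33.0 kcal/mol; 0.2 kcal/mol apart, inside the margin.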